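In `CC(=O)[CH:4]=[N+:1]=[N-:5]`, C4 carries an acetyl group and a hydrogen; it is the carbon end of the diazo unit and is bonded to N1, and N5 is the terminal nitrogen. In `CC(=O)OC[C:7]#[C:2]C`, the triple bond joins C2, which bears a methyl group, to C7, which bears an acetoxymethyl group. The whole step is drawn as `CC(=O)[CH:4]=[N+:1]=[N-:5].CC(=O)OC[C:7]#[C:2]C>>CC(=O)OC[C:7]1=[C:2](C)[C@@H:4](C(C)=O)[N:1]=[N:5]1`. The bonds C4-C2 and N5-C7 form, and a five-membered ring closes. C4-N1 drops to a single bond, and C2-C7 drops to a double bond. The step drawn here, read from left to right, is a 1,3-dipolar cycloaddition of a diazo compound to an alkyne.

The forecaster reasoned that the acetyl group on C4 would pull electron density out of the diazo carbon. That should make the dipole less nucleophilic and should raise the barrier toward an alkyne with only alkyl-type substituents. Neither the methyl group nor the acetoxymethyl group was expected to activate the triple bond strongly. For the energy of the whole step, the forecaster expected the new single bonds to release energy, and it reasoned that the acetyl group's lost conjugation would keep the value from being extreme.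

How high is the barrier, then? In what follows, energies are given in electronic energy at ωB97M-V/def2-TZVP//B3LYP-D3(BJ)/def2-SVP in the gas phase and a barrier is counted from the separated molecules, unless something else is named. The calculation places the saddle point at a barrier of 17.7 kcal/mol in electronic energy above the separated molecules at ωB97M-V/def2-TZVP//B3LYP-D3(BJ)/def2-SVP in the gas phase. On that value, the blind forecast of 23.0 kcal/mol for the barrier in electronic energy above the separated molecules at ωB97M-V/def2-TZVP//B3LYP-D3(BJ)/def2-SVP in the gas phase came out 5.3 kcal/mol too high.

The next kind of energy brings in the vibrations, with a barrier of 19.0 kcal/mol in electronic energy with zero-point energy above the separated molecules at ωB97M-V/def2-TZVP//B3LYP-D3(BJ)/def2-SVP in the gas phase. At B3LYP-D3(BJ)/def2-SVP in the gas phase, electronic energy with zero-point energy in place of electronic energy raises the barrier, counted from the separated molecules, by 1.3 kcal/mol. Enthalpy comes next, with a barrier of 18.3 kcal/mol in enthalpy above the separated molecules at ωB97M-V/def2-TZVP//B3LYP-D3(BJ)/def2-SVP in the gas phase. At B3LYP-D3(BJ)/def2-SVP in the gas phase, enthalpy in place of electronic energy moves the barrier, counted from the separated molecules, by 0.6 kcal/mol: the two values count as about the same. Free energy brings a barrier of 33.3 kcal/mol in free energy (harmonic, 1 atm) above the separated molecules at ωB97M-V/def2-TZVP//B3LYP-D3(BJ)/def2-SVP in the gas phase. At B3LYP-D3(BJ)/def2-SVP in the gas phase, free energy (harmonic, 1 atm) in place of electronic energy raises the barrier, counted from the separated molecules, by 15.6 kcal/mol. The treatment of low modes after Grimme places each vibration's entropy between that of a harmonic oscillator and that of a free rotor, closer to the rotor the softer the vibration, while zero-point energy and enthalpy stay harmonic. This treatment gives a barrier of 33.4 kcal/mol in free energy (low modes after Grimme, 1 atm) above the separated molecules at ωB97M-V/def2-TZVP//B3LYP-D3(BJ)/def2-SVP in the gas phase. A change of standard state alone gives a barrier of 31.4 kcal/mol in free energy (harmonic, 1 M) above the separated molecules at ωB97M-V/def2-TZVP//B3LYP-D3(BJ)/def2-SVP in the gas phase. With both changes the value is a barrier of 31.5 kcal/mol in free energy (low modes after Grimme, 1 M) above the separated molecules at ωB97M-V/def2-TZVP//B3LYP-D3(BJ)/def2-SVP in the gas phase.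

The other starting point is the complex of the two partners, and there the calculation has a barrier of 25.5 kcal/mol in electronic energy above the complex of the two partners at ωB97M-V/def2-TZVP//B3LYP-D3(BJ)/def2-SVP in the gas phase. Counted from the complex of the two partners the barrier in electronic energy at B3LYP-D3(BJ)/def2-SVP in the gas phase is 11.0 kcal/mol higher than counted from the separated molecules. Keep basis-set superposition in mind: with a double-zeta basis, partners that sit close use each other's basis functions, so the complex and the saddle point both come out a few kcal/mol too low relative to the separated molecules.

Where does the step lead? The path ends with a reaction energy of -42.9 kcal/mol in electronic energy between the minima at the two ends of the path at ωB97M-V/def2-TZVP//B3LYP-D3(BJ)/def2-SVP in the gas phase. A second figure is a reaction energy of -38.2 kcal/mol in electronic energy between the minima at the two ends of the path at B3LYP-D3(BJ)/def2-SVP in the gas phase. The third figure is a reaction energy of -51.4 kcal/mol in electronic energy between the separate, relaxed molecules of the two sides at ωB97M-V/def2-TZVP//B3LYP-D3(BJ)/def2-SVP in the gas phase. The blind forecast of -32.0 kcal/mol for the reaction energy in electronic energy between the separate, relaxed molecules of the two sides at ωB97M-V/def2-TZVP//B3LYP-D3(BJ)/def2-SVP in the gas phase came out 19.4 kcal/mol too high.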